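The ring of atoms in which the bonds change takes three atoms from one molecule and two from the other, as the labelled reaction sets out: `C[N-:4][N+:6]#[C:2]C(F)(F)F.CO[C:9](C)=[CH2:3]>>CO[C@@:9]1(C)[C:2](C(F)(F)F)=[N:6][N:4](C)[CH2:3]1`. As drawn, from left to right, this step is a 1,3-dipolar cycloaddition of a nitrile imine to an alkene. The nitrile imine, `C[N-:4][N+:6]#[C:2]C(F)(F)F`, brings the chain of C2, N6 and N4. As drawn, N4 carries a formal negative charge and a methyl group, while N6 carries a formal positive charge and no substituent. C2 is joined to N6 by a triple bond and carries a trifluoromethyl group, so this carbon has no hydrogen on it. The alkene, `CO[C:9](C)=[CH2:3]`, brings C9 and C3, joined by a double bond. C9 carries a methoxy group, bound through its oxygen, and a methyl group, so it too has no hydrogen. C3 is a methylene end with two hydrogens and no other substituent.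

At the saddle point the reacting atoms form a ring of five atoms: C2, N6, N4, C3 and C9 in turn. Two bonds form. C2-C9 forms between the carbon bearing the trifluoromethyl group and the carbon bearing the methoxy and methyl groups. N4-C3 forms between the nitrogen bearing the methyl group and the methylene end. C2-N6 drops to a double bond, and C9-C3 drops to a single bond. No bond on the drawn structures breaks.

The product is `CO[C@@:9]1(C)[C:2](C(F)(F)F)=[N:6][N:4](C)[CH2:3]1`, a neutral molecule with a five-membered ring and no formal charges on N4 or N6. Around that ring, C2 is double-bonded to N6 and still bears the trifluoromethyl group. N4 still bears its methyl group and is singly bonded to C3, which is now a ring methylene between N4 and C9. C9 is a saturated ring carbon with four different neighbours: the methoxy oxygen, the methyl group, C2 and C3. It is drawn as a stereocentre with one definite configuration. Every substituent stays on the atom that carried it in the reactants.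

Counted from the complex of the two partners, the energies are electronic, at B3LYP-D3(BJ)/def2-SVP in the gas phase; how far a bond has come is measured by the share made of its change in Wiberg bond order from end to end of the path. This step's barrier is 14.3 kcal/mol and its reaction energy -56.0 kcal/mol. The saddle point has C2-C9 at 2.33 Å (bond order 0.25) and N4-C3 at 2.36 Å (bond order 0.25). 26%: so far, on the mean, the two forming bonds have come at the saddle point; over 273 steps of the class, computed alike, the median is 23%, and the middle eight tenths run from 19% to 26%: this step lies at the upper edge of that span, within a point of its end. Cut in two at their median reaction energy, -56.0 kcal/mol, these steps part so: the more downhill half has its saddle points at a median of 22%, the other half at 25%: in this class the bonds have come less far at the saddle points of the more downhill steps; this step is of the more downhill half. Over 87 classes computed alike the classes' saddle points lie at a median of 27% in the most downhill third of the classes, by their median reaction energies (-107.9 kcal/mol to -31.5 kcal/mol), of 39% in the middle third and of 51% in the third at the uphill end (-9.5 kcal/mol to +39.7 kcal/mol); this step's class, at -56.0 kcal/mol, stands in the first third; for related steps textbooks know this direction, the more downhill the earlier the saddle point, as the Hammond postulate. On a next step of this step's class allow for 4 points to either side of the class's median: eight of ten or more of its steps lie within that; less far the more downhill that next step is.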